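Start with what hangs on the reacting atoms in this reaction: `CC[N+:8](=[CH2:5])[O-:1].C/[N:7]=[CH:3]/CC(F)F>>CC[N:8]1[CH2:5][N:7](C)[C@H:3](CC(F)F)[O:1]1`. As drawn, from left to right, this step is a 1,3-dipolar cycloaddition of a nitrone to an imine. In the nitrone, N8 carries an ethyl group and a formal positive charge. It is double-bonded to C5 and single-bonded to O1, and O1 carries the formal negative charge. C5 is a plain methylene carbon with two hydrogens as its other substituents. In the imine, N7 bears a methyl group. Its partner C3 bears one hydrogen and a methylene group, and that methylene is attached to a carbon with two fluorine atoms on it. Two bonds form: C5-N7 and O1-C3. C5-N8 drops to a single bond, and N7-C3 drops to a single bond. The product is a saturated five-membered ring running O1, N8, C5, N7, C3 and back to O1. Its formal charges are gone: N8 is a neutral nitrogen bonded to O1, C5 and the ethyl group. C3 is drawn as a stereocentre, with O1, N7, hydrogen and the fluorinated side chain as its four substituents. The barriers told here are electronic energies, all at B3LYP-D3(BJ)/def2-SVP; every structure stays as optimised in the gas phase; a solvent model changes the energy alone; a barrier is counted from the separated molecules. The path computed for this step runs through the exo saddle point. This step's barrier stands at 12.9 kcal/mol in a conductor-like polarizable continuum model of acetonitrile and at 11.7 kcal/mol in the SMD (solvation model based on density) continuum model of acetonitrile, a shift of -1.2 kcal/mol with the change of model. Taking the 65 counted steps of the class together, the shift of the barrier has -1.1 kcal/mol as its median and -1.7 kcal/mol to -0.6 kcal/mol as the span of eight in ten; this step is one of the counted; it lies within that span. As for a further step of this class, take 1.1 kcal/mol off its barrier in the conductor-like model of acetonitrile to estimate the one in the SMD model of acetonitrile; the margin that goes with the estimate is 0.6 kcal/mol, the span's greatest distance from the median; the margin is as wide as the shift scatters in the class and says nothing of a model's accuracy; at 0.6 kcal/mol the margin is over half of the median's 1.1 kcal/mol: the rule says which way the barrier shifts rather than how far. For the step at hand, 12.9 kcal/mol less 1.1 kcal/mol gives 11.8 kcal/mol; the barrier computed in the SMD model of acetonitrile is 11.7 kcal/mol, and that leaves 0.1 kcal/mol, inside the margin; with nothing taken off the gap would be 1.2 kcal/mol.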